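I look at the two molecules in `Br[C:5]([CH:3]=[CH2:9])=[CH2:7].COC(=O)[C:6](CO)=[CH2:2]>>COC(=O)[C@@:6]1(CO)[CH2:7][C:5](Br)=[CH:3][CH2:9][CH2:2]1`. Bromine sits on C5, which is bonded to C3 and to C7. C7 and C9 are methylene ends. On the other molecule, C6 carries an ester group and a hydroxymethyl group. C2 is a plain methylene end.

The step drawn here, read from left to right, is a Diels-Alder reaction.

I commit to the bond changes. C9-C2 and C7-C6 are the two bonds that form, so a six-membered ring closes. C3-C5 rises to a double bond. C9-C3, C5-C7 and C2-C6 each drop to a single bond. Bromine stays on C5, and C6 ends up with four carbon neighbours.

How high is the climb? The forecaster reasoned that the two substituents on C6 would push the barrier up. It thought that building a quaternary centre there would add to this. It also judged that a halogen on the diene would be deactivating. How far down does the step go? The forecaster reasoned that turning two pi bonds into two sigma bonds would release energy. It thought that the quaternary carbon and the lost conjugation of the ester group would temper that release.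

Now I fix the convention. The level is ωB97M-V/def2-TZVP//B3LYP-D3(BJ)/def2-SVP in the gas phase, the energies are given in electronic energy and a barrier is counted from the separated molecules, unless something else is named.

I take the bare number and write down a barrier of 17.9 kcal/mol at ωB97M-V/def2-TZVP//B3LYP-D3(BJ)/def2-SVP in the gas phase, in electronic energy, above the separated molecules. The blind forecast of 21.0 kcal/mol for the barrier in electronic energy above the separated molecules at ωB97M-V/def2-TZVP//B3LYP-D3(BJ)/def2-SVP in the gas phase came out 3.1 kcal/mol too high.

I step to zero-point energy and find a barrier of 19.4 kcal/mol at ωB97M-V/def2-TZVP//B3LYP-D3(BJ)/def2-SVP in the gas phase, in electronic energy with zero-point energy, above the separated molecules. The enthalpy of activation is the heat content of the saddle point minus that of the starting molecules, with vibrations and thermal motion counted in. For this step I note a barrier of 18.8 kcal/mol at ωB97M-V/def2-TZVP//B3LYP-D3(BJ)/def2-SVP in the gas phase, in enthalpy, above the separated molecules. Then I go to free energy and land on a barrier of 33.0 kcal/mol at ωB97M-V/def2-TZVP//B3LYP-D3(BJ)/def2-SVP in the gas phase, in free energy (harmonic, 1 atm), above the separated molecules. Treating the low modes after Grimme gives a barrier of 33.8 kcal/mol at ωB97M-V/def2-TZVP//B3LYP-D3(BJ)/def2-SVP in the gas phase, in free energy (low modes after Grimme, 1 atm), above the separated molecules. I change the standard state and record a barrier of 31.1 kcal/mol at ωB97M-V/def2-TZVP//B3LYP-D3(BJ)/def2-SVP in the gas phase, in free energy (harmonic, 1 M), above the separated molecules. With both treatments in place I have a barrier of 31.9 kcal/mol at ωB97M-V/def2-TZVP//B3LYP-D3(BJ)/def2-SVP in the gas phase, in free energy (low modes after Grimme, 1 M), above the separated molecules.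

Now the zero of the count. The two molecules can also meet in a complex at the reactant end of the path. I move the zero there and find a barrier of 20.1 kcal/mol at ωB97M-V/def2-TZVP//B3LYP-D3(BJ)/def2-SVP in the gas phase, in electronic energy, above the complex of the two partners. In free energy the same zero carries a barrier of 23.4 kcal/mol at ωB97M-V/def2-TZVP//B3LYP-D3(BJ)/def2-SVP in the gas phase, in free energy (harmonic, 1 M), above the complex of the two partners. Counted from the complex of the two partners the barrier in electronic energy at B3LYP-D3(BJ)/def2-SVP in the gas phase is 5.6 kcal/mol higher than counted from the separated molecules. One caution: in a basis of this size each partner borrows the other's basis functions once the two are close, which lowers the complex and the transition state by a few kcal/mol against the separated molecules (basis-set superposition).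

Where does the step lead? The step delivers a -48.9 kcal/mol reaction energy at ωB97M-V/def2-TZVP//B3LYP-D3(BJ)/def2-SVP in the gas phase, in electronic energy, between the separate, relaxed molecules of the two sides. The blind forecast of -36.0 kcal/mol for the reaction energy in electronic energy between the separate, relaxed molecules of the two sides at ωB97M-V/def2-TZVP//B3LYP-D3(BJ)/def2-SVP in the gas phase came out 12.9 kcal/mol too high. The path has a -45.1 kcal/mol reaction energy at ωB97M-V/def2-TZVP//B3LYP-D3(BJ)/def2-SVP in the gas phase, in electronic energy, between the minima at the two ends of the path. The calculation also shows a -41.9 kcal/mol reaction energy at B3LYP-D3(BJ)/def2-SVP in the gas phase, in electronic energy, between the minima at the two ends of the path.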